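`C1CC1[C:3](/[CH:6]=[CH:5]\[CH3:2])=[O:1]>>C1CC1/[C:3](=[CH:6]/[CH:5]=[CH2:2])[OH:1]`

`O=[N+]([O-])c1ccc([C:3](/[CH:6]=[CH:5]\[CH3:2])=[O:1])cc1>>O=[N+]([O-])c1ccc(/[C:3](=[CH:6]/[CH:5]=[CH2:2])[OH:1])cc1`

The two reactions drawn here belong to one class: read from left to right, each is a [1,5] sigmatropic shift of hydrogen from a methyl group, cis to the carbonyl group, to the oxygen of an enone or enal, giving a dienol.

The single change between the two structures is the group on C3: a cyclopropyl group in the cyclopropyl member, a 4-nitrophenyl group in the 4-nitrophenyl member. The cyclopropyl group is a three-membered carbon ring joined to C3 through one ring carbon. The 4-nitrophenyl group is a benzene ring joined to C3, with a nitro group on the ring carbon opposite that point of attachment. The rest of each reactant is the same ketone framework: C3 carries the carbonyl oxygen O1 and is joined to C6, C6 and C5 are the two alkene carbons, and C5 bears the methyl carbon C2, which holds H2. In both members, H2-C2 breaks and H2-O1 forms. Along the chain, C2-C5 rises to a double bond, C5-C6 drops to a single bond, C6-C3 rises to a double bond and C3-O1 drops to a single bond. The varied group stands on C3, which is next to O1, the atom that gains a bond to H2; C3 itself neither gains nor loses a bonded atom. Each product is a dienol with the hydroxyl oxygen O1 and the varied group both on C3, and with C2 as a methylene end.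

For either member a barrier is the height above the reactant at its lowest located minimum; the level and the medium stay the same throughout: B3LYP-D3(BJ)/def2-SVP, in the gas phase; one set of geometries, from B3LYP-D3(BJ)/def2-SVP, serves both kinds of energy, and the harmonic frequencies come from there too; no lower barrier is named where the two lie within 1.0 kcal/mol; to get the zero-point-corrected energy, the harmonic vibrations' zero-point energy is added to the electronic energy.

The cyclopropyl member comes to a barrier of 28.4 kcal/mol in electronic energy, the 4-nitrophenyl member to one of 26.9 kcal/mol: the two lie 1.5 kcal/mol apart, and the 4-nitrophenyl member has the lower barrier.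

The barriers in the zero-point-corrected energy are 25.7 kcal/mol for the cyclopropyl member and 24.2 kcal/mol for the 4-nitrophenyl member, a gap of 1.5 kcal/mol with the 4-nitrophenyl member as the lower.

Between electronic energy and the zero-point-corrected energy the two barriers move by -2.7 kcal/mol (the cyclopropyl member) and -2.7 kcal/mol (the 4-nitrophenyl member): taken as the 4-nitrophenyl member's barrier less the cyclopropyl member's, the gap is -1.5 kcal/mol before the change and after, the same to the tenth.

Over 148 counted pairs, made of 120 reactions of this class, the median size of a barrier's move is 2.6 kcal/mol, that of a gap's move 0.1 kcal/mol; 0.1 kcal/mol or less is the move of eight gaps in ten; the order that is called in electronic energy, in 54 pairs, stands in the zero-point-corrected energy in 51, is turned round in none and is too close to call in 3; this pair is one of those counted.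

Turning to a further pair of the class, the gap in electronic energy carries over to the zero-point-corrected energy as it is, within 0.1 kcal/mol in eight cases of ten; a barrier by itself moves by 2.6 kcal/mol in the median, at least twice as far as a gap (0.1 kcal/mol); the 0.1 kcal/mol comes from the spread of the gaps' moves and says nothing of the error of the harmonic treatment.

Worked on this pair: a move of 0.0 kcal/mol, within the allowance of 0.1 kcal/mol; the 4-nitrophenyl member has the lower barrier in electronic energy and in the zero-point-corrected energy alike: the order holds.

How often such an estimate holds was counted on some computed cases of the class; for further cases it may hold less often.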